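`[CH:1]#[N+:5][S-:7].C[C:6](C)=[CH:4]c1ccc(Br)cc1`

The structures as drawn set the terms of this case. In the alkene, C6 bears two methyl groups, while C4 bears one hydrogen and a para-bromophenyl ring. In the other partner, C1 carries a hydrogen and is joined by a triple bond to N5, and N5 in turn bears S7, with a positive formal charge on N5 and a negative one on S7. The reaction as drawn is `[CH:1]#[N+:5][S-:7].C[C:6](C)=[CH:4]c1ccc(Br)cc1>>C[C:6]1(C)[S:7][N:5]=[CH:1][C@H:4]1c1ccc(Br)cc1`. The step drawn here, read from left to right, is a 1,3-dipolar cycloaddition of a nitrile sulfide to an alkene. Two bonds form, C1-C4 and S7-C6. The C4-C6 bond drops to a single bond, and C1-N5 is drawn as a double bond in the product, inside a five-membered ring of C1, N5, S7, C6 and C4.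

The forecaster reasoned that this nitrile sulfide was a high-energy, weakly bound dipole that would react readily. It reasoned that the two methyl groups on C6 would raise the barrier somewhat, and that the conjugated aryl group would lower the cost of distorting the alkene. The forecaster expected a strongly negative reaction energy, since two strong sigma bonds would replace weaker pi bonds. It thought that the loss of conjugation at the aryl ring and the closing of the ring would subtract a little.

For the discussion of energies, barriers are counted from the separated molecules; unless something else is named they are given in electronic energy, in the gas phase, at ωB97M-V/def2-TZVP//B3LYP-D3(BJ)/def2-SVP. On this footing the step has a 10.0 kcal/mol barrier in electronic energy above the separated molecules at ωB97M-V/def2-TZVP//B3LYP-D3(BJ)/def2-SVP in the gas phase. The blind forecast of 11.0 kcal/mol for the barrier in electronic energy above the separated molecules at ωB97M-V/def2-TZVP//B3LYP-D3(BJ)/def2-SVP in the gas phase came out 1.0 kcal/mol too high, which counts as a hit.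

This bare electronic value is the starting point for the other kinds of energy. Zero-point energy comes in next, and with it the calculation arrives at an 11.1 kcal/mol barrier in electronic energy with zero-point energy above the separated molecules at ωB97M-V/def2-TZVP//B3LYP-D3(BJ)/def2-SVP in the gas phase. The enthalpy of activation is the heat content of the saddle point minus that of the separated molecules, with vibrational energy and the pressure-volume term included. On that scale the step shows a 10.4 kcal/mol barrier in enthalpy above the separated molecules at ωB97M-V/def2-TZVP//B3LYP-D3(BJ)/def2-SVP in the gas phase. Free energy opens a further scale, and the harmonic treatment yields a 22.3 kcal/mol barrier in free energy (harmonic, 1 atm) above the separated molecules at ωB97M-V/def2-TZVP//B3LYP-D3(BJ)/def2-SVP in the gas phase. Treating the low modes after Grimme gives a 22.8 kcal/mol barrier in free energy (low modes after Grimme, 1 atm) above the separated molecules at ωB97M-V/def2-TZVP//B3LYP-D3(BJ)/def2-SVP in the gas phase. The standard state is the remaining thing to vary. In the harmonic treatment the change brings a 20.5 kcal/mol barrier in free energy (harmonic, 1 M) above the separated molecules at ωB97M-V/def2-TZVP//B3LYP-D3(BJ)/def2-SVP in the gas phase. With the low modes after Grimme it brings a 20.9 kcal/mol barrier in free energy (low modes after Grimme, 1 M) above the separated molecules at ωB97M-V/def2-TZVP//B3LYP-D3(BJ)/def2-SVP in the gas phase.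

Now to where the step leads. The path shows a reaction energy of -45.4 kcal/mol in electronic energy between the minima at the two ends of the path at ωB97M-V/def2-TZVP//B3LYP-D3(BJ)/def2-SVP in the gas phase. The geometry level has a reaction energy of -36.1 kcal/mol in electronic energy between the minima at the two ends of the path at B3LYP-D3(BJ)/def2-SVP in the gas phase. The two sides show a reaction energy of -51.6 kcal/mol in electronic energy between the separate, relaxed molecules of the two sides at ωB97M-V/def2-TZVP//B3LYP-D3(BJ)/def2-SVP in the gas phase. The blind forecast of -46.0 kcal/mol for the reaction energy in electronic energy between the separate, relaxed molecules of the two sides at ωB97M-V/def2-TZVP//B3LYP-D3(BJ)/def2-SVP in the gas phase came out 5.6 kcal/mol too high.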